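Exam question: follow the reaction `Brc1ccc([C:4]#[CH:7])cc1.C[BH:9]C>>C[B:9](C)[C:4](c1ccc(Br)cc1)=[CH2:7]` along its path, from the structures to the barrier.

Answer. The alkyne `Brc1ccc([C:4]#[CH:7])cc1` offers two reacting carbons joined by a triple bond: C4 stands on the benzene ring that also bears the bromine atom, and C7 carries one hydrogen of its own. The borane `C[BH:9]C` has B9 as its reacting atom, with two methyl groups and H9 on it. In the product `C[B:9](C)[C:4](c1ccc(Br)cc1)=[CH2:7]`, B9 stands on C4, the carbon with the ring, and the former H9 stands on C7, the carbon at the end of the chain, which now has two hydrogens. Two bonds form, C4-B9 and C7-H9, and one breaks, B9-H9. The bond C4-C7 is drawn triple on the left side of the arrow and double on the right. The ring, its bromine atom and both methyl groups stay as drawn on both sides.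

As drawn, from left to right, this step is a hydroboration of an alkyne by a free monomeric borane, boron and hydrogen adding to one side over four centres.

The numbers need one convention: energies are given in electronic energy at B3LYP-D3(BJ)/def2-SVP in the gas phase and a barrier is counted from the complex of the two partners, unless something else is named. By bond order is meant the Wiberg bond order in the IAO basis.

Where do C4, B9, C7 and H9 stand at the opening point of the path? 2% of the way along the stretch of the path in which the bonds change, the electronic energy at B3LYP-D3(BJ)/def2-SVP in the gas phase lies 3.0 kcal/mol above the complex of the two partners; C4-B9 measures 2.38 Å (bond order 0.16), C7-H9 measures 2.34 Å (0.01), B9-H9 measures 1.22 Å (0.93).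

Where does the transition state lie? The transition state comes at 42% of the stretch of the path in which the bonds change.

How high is that transition state? The climb comes out as a barrier of 8.0 kcal/mol at B3LYP-D3(BJ)/def2-SVP in the gas phase, in electronic energy, above the complex of the two partners, with a barrier of 8.5 kcal/mol at ωB97M-V/def2-TZVP//B3LYP-D3(BJ)/def2-SVP in the gas phase, in electronic energy, above the complex of the two partners right beside it.

Is this transition state early or late? Early or late is judged here by the bond orders: on average the three forming and breaking bonds have come 31% of their way at the transition state (early under 40%, late over 60%), which makes it early; the place on the way, in per cent of the stretch, is a second measure.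

How does C4-B9 stand against each of the two other bonds at that saddle point? At the transition state, C7-H9 is less advanced than C4-B9, and at the transition state, B9-H9 is less advanced than C4-B9.

The path has a single stage.

What do the atoms C4, B9, C7 and H9 show on the other side of the transition state? 76% of the way along the stretch of the path in which the bonds change, the electronic energy at B3LYP-D3(BJ)/def2-SVP in the gas phase lies 12.7 kcal/mol below the complex of the two partners; C4-B9 measures 1.57 Å (bond order 0.86), C7-H9 measures 1.13 Å (0.81), B9-H9 measures 1.77 Å (0.12).

At 76% of that stretch the path is not yet at its end: the energy there lies 32.5 kcal/mol above the minimum at the product end of the path. The step as a whole has a -45.2 kcal/mol reaction energy at B3LYP-D3(BJ)/def2-SVP in the gas phase, in electronic energy, between the minima at the two ends of the path.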